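`C[N:7]([SiH3:6])[C:8](c1c(F)c(F)c(F)c(F)c1F)=[O:5]>>C/[N:7]=[C:8](\c1c(F)c(F)c(F)c(F)c1F)[O:5][SiH3:6]`

`C[N:7]([SiH3:6])[CH:8]=[O:5]>>C/[N:7]=[CH:8]/[O:5][SiH3:6]`

The two reactions drawn here belong to one class: read from left to right, each is a 1,3-shift of a silyl group from nitrogen to oxygen. The pentafluorophenyl member and the hydrogen member share one reacting chain of three atoms: a nitrogen atom, N7, bonded to a carbonyl carbon, C8, which has its double bond to the oxygen atom O5. In both reactants N7 also carries a methyl group and a silyl group, whose silicon atom is Si6. Each reactant is an amide with silicon on its nitrogen: the pentafluorophenyl member starts from a pentafluorobenzamide and the hydrogen member from a formamide. In both reactions Si6-O5 forms and Si6-N7 breaks, placing the silyl group at the opposite end of the chain. As drawn, N7-C8 rises to a double bond and C8-O5 drops to a single bond. The one group that is changed sits on C8, the middle atom of the chain: a pentafluorophenyl group in the pentafluorophenyl member and a hydrogen atom in the hydrogen member. No bond to C8 forms or breaks as drawn, and the changed group stays attached to C8 on both sides of each arrow. N7 and O5, the two atoms that exchange the silyl group, are the neighbours of C8. The ring of the pentafluorophenyl group has six carbon atoms, five of which bear a fluorine atom. Each product is a silyl imidate, with the silyl group on O5 and the methyl group on N7. The geometries come from the gas phase for both media; the zero of both barriers is the reactant at its lowest located minimum; the kind of energy and the level stay the same throughout: electronic energy, at B3LYP-D3(BJ)/def2-SVP; two barriers that lie 1.0 kcal/mol or less apart count as too close to call. In the gas phase the barrier is 14.9 kcal/mol for the pentafluorophenyl member and 16.5 kcal/mol for the hydrogen member, a gap of 1.6 kcal/mol with the pentafluorophenyl member as the lower. The barriers in a conductor-like polarizable continuum model of toluene are 15.1 kcal/mol for the pentafluorophenyl member and 16.7 kcal/mol for the hydrogen member: the two lie 1.6 kcal/mol apart, and the pentafluorophenyl member has the lower barrier. With the change of medium the pentafluorophenyl member's barrier moves by +0.2 kcal/mol and the hydrogen member's by +0.2 kcal/mol; the gap, the hydrogen member's barrier less the pentafluorophenyl member's, stays at +1.6 kcal/mol: unchanged to the tenth. For the 244 pairs counted in this class, which 171 reactions make up, by size, the median move is 0.4 kcal/mol for a barrier and 0.1 kcal/mol for a gap, and eight gaps of ten move by 0.3 kcal/mol or less; the order that is called in the gas phase, in 162 pairs, stands in the conductor-like model of toluene in 155, is turned round in none and is too close to call in 7; this pair is one of those counted. With a further pair of the class in view, carry the gap over from the gas phase to the conductor-like model of toluene unchanged and allow 0.3 kcal/mol, which covers eight cases of ten; a barrier by itself moves by 0.4 kcal/mol in the median, at least twice as far as a gap (0.1 kcal/mol); none of these numbers says how accurate the continuum model is. Worked on this pair: a move of 0.0 kcal/mol, within the allowance of 0.3 kcal/mol; the order of the two holds, with the pentafluorophenyl member the lower in the gas phase as in the conductor-like model of toluene.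

How often such an estimate holds was counted on some computed cases of the class; for further cases it may hold less often.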